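`COCS(=O)(=O)[N:7]=[S@:4](C)[C:9](C)(C)[CH3:5]`

H5-N7 has to form, while H5-C5 and C9-S4 have to break. Those claims rest on a drawing, and a drawing deserves checking: `COCS(=O)(=O)[N:7]=[S@:4](C)[C:9](C)(C)[CH3:5]>>COCS(=O)(=O)[NH:7][S:4]C.C[C:9](C)=[CH2:5]`. The step drawn here, read from left to right, is a syn elimination of a sulfilimine over five centres, the nitrogen taking the beta hydrogen, giving an alkene and a sulfenamide.

Read it atom by atom. S4 carries a methyl group, is double-bonded to N7 and holds C9, the central carbon of a tert-butyl group. N7 bears the sulfonyl group, whose sulfur is a different atom from S4 and carries the methoxymethyl chain. C5 is one of the three methyl carbons on C9, and H5 is one of the hydrogens on C5. On the right, the former H5 sits on N7, N7 keeps S4, and S4 keeps its methyl group: that is the sulfenamide `COCS(=O)(=O)NSC`. C9 has left with C5 as the alkene `[CH2:5]=[C:9](C)C`. C5-C9 rises to a double bond, and S4-N7 drops to a single bond. The drawing says who is bonded to whom and stops there; heights and distances have to come from the calculation.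

What follows is electronic energy at B3LYP-D3(BJ)/def2-SVP in the gas phase, with each barrier counted from the minimum at the reactant end of the path, wherever nothing else is named. The bond orders are of Wiberg's kind, in the IAO basis and the charges are IAO charges.

Take H5 and N7: how far apart do they stand, and how long is C9-S4 at the same point? 25% of the way along the stretch of the path in which the bonds change, the electronic energy at B3LYP-D3(BJ)/def2-SVP in the gas phase lies 10.1 kcal/mol above the minimum at the reactant end of the path; H5-N7 measures 1.99 Å (bond order 0.06), H5-C5 measures 1.11 Å (0.89), C9-S4 measures 2.04 Å (0.74).

Now the saddle point. Where does the transition state lie? The transition state comes at 73% of the stretch of the path in which the bonds change. How high does it stand? The saddle point costs a barrier of 19.4 kcal/mol above the minimum at the reactant end of the path, in electronic energy at B3LYP-D3(BJ)/def2-SVP in the gas phase. Beside it stands a barrier of 32.3 kcal/mol above the minimum at the reactant end of the path, in electronic energy at ωB97M-V/def2-TZVP//B3LYP-D3(BJ)/def2-SVP in the gas phase.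

How far have the drawn bonds moved there, on average? At the transition state the three forming and breaking bonds stand, on average, at 48% of their change in bond order; under 40% counts as early and over 60% as late, so it is central; the per cent of the stretch measures something else, the place on the way.

A sceptic wants this bond by bond. Do H5-C5 and H5-N7 change one after the other, or together? Along the path H5-C5 and H5-N7 change together. Where along the stretch does each of these two reach the middle of its change? H5-N7 has made half of its change by 75% of the stretch of the path in which the bonds change, and H5-C5 has made half of its change by 74% of that stretch. And what of C9-S4, the bond that joins the tert-butyl carbon to S4? C9-S4 has made half of its change by 66% of that stretch. How does that bond stand against the other two at the saddle point itself? C9-S4 is further along than H5-N7 at the transition state, and at the transition state, C9-S4 is further along than H5-C5. The path has a single stage.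

One more check on the same atoms: how much is left of H5-C5 and C9-S4 at the far side of the stretch, and how short is H5-N7 there? 97% of the way along the stretch of the path in which the bonds change, the electronic energy at B3LYP-D3(BJ)/def2-SVP in the gas phase lies 3.0 kcal/mol above the minimum at the reactant end of the path; H5-N7 measures 1.04 Å (bond order 0.82), H5-C5 measures 1.89 Å (0.07), C9-S4 measures 2.74 Å (0.07). The point at 97% of that stretch is not the path's end: its energy stands 12.2 kcal/mol above the minimum at the product end of the path. The calculation gives a reaction energy of -9.2 kcal/mol between the minima at the two ends of the path, in electronic energy at B3LYP-D3(BJ)/def2-SVP in the gas phase. The def2-SVP basis is too small for the bonds of oxidised sulfur. This step's reaction energy is better taken from ωB97M-V/def2-TZVP, which on the same geometries gives -0.7 kcal/mol.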